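The molecule, as drawn: `COc1cc2c(cc1O)[C@@H:3]1CCc3cc(OC)c(OC)c(OC)c3[C@H]2[CH2:5][N:4]1[C:1](=[O:2])[CH3:6]` Walk in from the methoxy group at the start of the drawing. It sits on a benzene ring with a hydroxy group beside it, and that ring carries the methine C3 on one edge and another methine on the other. From C3, an ethylene chain runs to a far benzene ring lined with methoxy groups, and that ring ties back to the other methine. That methine bears the methylene C5, C5 bonds to N4, and N4 bonds back to C3, completing the bridged cage. N4 also carries an acetyl group: C1, with O2 and the methyl C6. The moving part is C1-N4. The step is a turn around the carbon-nitrogen bond of a tertiary amide. Around N4 stand C1, C3 and C5. OrbMol v2 (a neural network potential) produced energies and structures.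

The forecaster began from the acetamide of a dialkyl amine, where the partial double bond ought to be strong, and noted that the gas phase offered nothing to favour the polar planar form. The ring holding N4, locked boat-like by the larger bridge, seemed to pyramidalize the nitrogen slightly and strain the planar ground state, which pointed to a lower barrier. At the saddle the forecaster pictured the nitrogen lone pair lying in the amide plane and the nitrogen pyramidalizing freely, which the cage seemed to tolerate. Strain between methyl C6 and the ring carbons looked likely to ease on twisting, another push downward. For the rotamers, the forecaster asked which ring carbon faced C6: at the start the methylene C5, unhindered in itself yet near the methoxy-bearing ring, and at the end the methine C3, whose single hydrogen could lie in the amide plane. These effects seemed to cancel almost completely, with a slight penalty leaving the end just above the start. Lost conjugation at the saddle was expected to stretch C1-N4.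

Now the calculation. The potential aims to copy ωB97M-V/def2-TZVPD. Track the ring carbons against O2. In the form it leaves C3 stands on the side of O2, and in the form it reaches C5 does. In the form it leaves the torsion angle O2-C1-N4-C3 is about 0°, at the transition state -63°, in the form it reaches about 175°. The torsion O2-C1-N4-C5 goes from about -175° through 65° at the saddle point to about 5°. At the saddle point C3 and C5 straddle the carbonyl plane and lean toward O2. C1-N4 goes from 1.36 Å in the form it leaves to 1.44 Å at the transition state and to 1.36 Å in the form it reaches. The angle sum at N4 is 360° in the form it leaves, about 335° in the transition structure and 359° in the form it reaches. C1-O2 reads 1.20 Å at the saddle, against 1.22 Å in the form it leaves and 1.22 Å in the form it reaches. C1-C6 runs from 1.51 Å through 1.50 Å at the saddle point to 1.51 Å. Then the energies. Barriers start from the first minimum, as gas-phase electronic energy. The climb comes to a barrier of 22.7 kcal/mol. The path started from one starting conformer. The second minimum sits 1.8 kcal/mol above the first, which leaves 20.9 kcal/mol for the reverse step. Verdict time. The guess of 14.5 kcal/mol for the barrier came out 8.2 kcal/mol too low. On the end minus the start the forecaster offered 0.3 kcal/mol, which is 1.5 kcal/mol too low. For the axis at the saddle point the guess, 1.44 Å, equals what was computed. One last note for the file. Just one of the two paths over the top was computed.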